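Reading this as a synthetic chemist, I start with the reactant, `[NH:9]=[C:5]([O:8][CH2:2]/[CH:1]=[CH:3]/c1ccccc1)C(Cl)(Cl)Cl`, and with what is attached where. C5 carries a trichloromethyl group, a double bond to N9 and a single bond to O8. N9 bears one hydrogen. O8 leads on to C2, a methylene carbon, and C2 is joined to C1. C1 is double-bonded to C3, and C3 carries a phenyl group. The product is `[CH2:2]=[CH:1][C@H:3]([NH:9][C:5](=[O:8])C(Cl)(Cl)Cl)c1ccccc1`. In it N9 is bonded to C3, the phenyl group is still on C3, C1 is double-bonded to C2 at the end of the chain, and O8 is a carbonyl oxygen on C5.

As drawn, from left to right, this step is a [3,3]-sigmatropic rearrangement of an allylic imidate to an amide (the Overman type).

Reading the two drawings against each other, N9-C3 forms and O8-C2 breaks. C5-O8 rises to a double bond, and so does C2-C1. N9-C5 drops to a single bond, and so does C1-C3. The reacting atoms form a ring of six atoms at the transition state, in a chair.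

The forecaster reasoned that the trichloromethyl group would draw electron density away from C5. That should make N9 a weaker nucleophile. It should also make O8-C2 easier to stretch. The forecaster expected the phenyl group on C3 to stabilise the positive charge developing there. The forecaster thought the allyl system should spread that charge toward C1 and C2, but was mistaken about C1, since an allyl cation carries its charge on its ends, here C3 and C2. The forecaster concluded that O8-C2 would break ahead of the forming N9-C3. The forecaster pictured both changes in a single concerted event with one transition state and no intermediate. The forecaster judged that the transition state would be central, since the new bond would still be incomplete at that point. For the height of the barrier, the forecaster reasoned that the phenyl group and the trichloromethyl group should bring it below that of a plain allyl system.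

Now to the calculation. What follows is electronic energy at B3LYP-D3(BJ)/def2-SVP in the gas phase wherever nothing else is named, with each barrier counted from the minimum at the reactant end of the path. Charges are IAO charges and bond orders are Wiberg bond orders in the IAO basis.

Take the two bonds that carry the reaction, the one forming and the one breaking, and look at them near the start of the stretch in which they change. At 4% of the stretch of the path in which the bonds change the electronic energy at B3LYP-D3(BJ)/def2-SVP in the gas phase is 16.7 kcal/mol above the minimum at the reactant end of the path, with N9-C3 at 2.56 Å (bond order 0.04), O8-C2 at 1.55 Å (0.80).

Next comes the number any synthetic chemist asks for, the top of the climb. The climb comes out as a 28.5 kcal/mol barrier in electronic energy above the minimum at the reactant end of the path at B3LYP-D3(BJ)/def2-SVP in the gas phase. Beside it stands a 34.6 kcal/mol barrier in electronic energy above the minimum at the reactant end of the path at ωB97M-V/def2-TZVP//B3LYP-D3(BJ)/def2-SVP in the gas phase. For the height, the blind forecast of 27.0 kcal/mol for the barrier in electronic energy above the minimum at the reactant end of the path at B3LYP-D3(BJ)/def2-SVP in the gas phase lies 1.5 kcal/mol under the calculated value and counts as a hit.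

Where on the stretch does that top lie? The transition state comes at 43% of the stretch of the path in which the bonds change. On its position, the blind forecast that the transition state would be central holds: judged by how far the bond changes have come, the transition state is central.

Do N9-C3 and O8-C2 change together or one at a time? At the transition state itself, O8-C2 is further along than N9-C3 at the transition state. Over the whole stretch, O8-C2 reaches half of its change at 32% of the stretch of the path in which the bonds change, and N9-C3 reaches half of its change at 62% of that stretch. The blind forecast that O8-C2 would change before N9-C3 along the path holds: along the path N9-C3 lags behind O8-C2.

Does the path pass over a single barrier, or does it stop at an intermediate on the way? The forecast that the path would run in one stage holds: the path runs in one stage.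

The last place to stop is just past the top of the climb, with the same two bonds in view. At 49% of the stretch of the path in which the bonds change the electronic energy at B3LYP-D3(BJ)/def2-SVP in the gas phase is 28.1 kcal/mol above the minimum at the reactant end of the path, with N9-C3 at 2.20 Å (bond order 0.33), O8-C2 at 2.13 Å (0.24). At 49% of that stretch the path is not yet at its end: the energy there lies 41.5 kcal/mol above the minimum at the product end of the path. The calculation gives a reaction energy in electronic energy between the minima at the two ends of the path at B3LYP-D3(BJ)/def2-SVP in the gas phase that comes to -13.4 kcal/mol.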